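Question: for the ring closure `C=C([C:5](C)=[O:2])/[C:8](O)=[CH:7]\[OH:6]>>C=C1[C:5](C)([OH:2])[C:8]1(O)[CH:7]=[O:6]`, where does the transition state lie on the path, in what sequence do the bonds change, and how high is the barrier?

The reactant `C=C([C:5](C)=[O:2])/[C:8](O)=[CH:7]\[OH:6]` can be read as drawn. C5 is a ketone carbon that carries a methyl group and the double-bonded O2. C8 carries a hydroxyl group and is double-bonded to C7, and C7 carries the enol oxygen O6 with its hydrogen H6. C5 and C8 are both attached to one carbon, the one that bears the exocyclic methylene group. In the product `C=C1[C:5](C)([OH:2])[C:8]1(O)[CH:7]=[O:6]` the bond C8-C5 forms, so a ring of three carbons closes. The bond O2-H6 forms and O6-H6 breaks, which turns the ketone oxygen into a hydroxyl group. C8-C7 drops to a single bond, C7-O6 rises to a double bond, giving an aldehyde, and C5-O2 drops to a single bond. The reacting atoms O6, C7, C8, C5, O2 and H6 form a ring of six atoms in the transition state.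

From the structures alone, the forecaster reasoned that C8 would attack the carbonyl carbon C5 while H6 is handed across the same cyclic array. The forecaster thought that the small ring with its exocyclic double bond should make the product costly in energy. A step of that kind was expected to have a transition state that looks like the product. The forecaster argued that the hydrogen would move ahead of the carbon-carbon closure, since its arrival at O2 should make C5 readier to accept C8. The ring closure was then expected as a second phase of the same path, through one transition state. The forecaster judged that lost conjugation, the small ring and the cost of the hydrogen relay should combine into a high barrier.

Two conventions are needed to follow the path: energies are given in electronic energy at B3LYP-D3(BJ)/def2-SVP in the gas phase, unless something else is named, and a barrier is counted from the minimum at the reactant end of the path. In addition, by bond order is meant the Wiberg bond order in the IAO basis, by charge the IAO charge.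

The place to look in the middle of the stretch is H6 between its two oxygens, and the distance between C8 and C5: at 51% of the stretch of the path in which the bonds change the electronic energy at B3LYP-D3(BJ)/def2-SVP in the gas phase is 31.6 kcal/mol above the minimum at the reactant end of the path, with C8-C5 at 2.00 Å (bond order 0.40), O2-H6 at 1.03 Å (0.66), O6-H6 at 1.54 Å (0.19). On the sequence: the blind forecast that O2-H6 would change before C8-C5 along the path holds: along the path O2-H6 changes before C8-C5.

Where is the top of the path? The calculation finds that the transition state comes at 65% of the stretch of the path in which the bonds change. On its position: the blind forecast that the transition state would be late holds: judged by how far the bond changes have come, the transition state is late. The climb comes out in the calculation as a barrier of 32.0 kcal/mol in electronic energy above the minimum at the reactant end of the path at B3LYP-D3(BJ)/def2-SVP in the gas phase. With the second functional on the same geometry the calculation gives a barrier of 30.3 kcal/mol in electronic energy above the minimum at the reactant end of the path at ωB97M-V/def2-TZVP//B3LYP-D3(BJ)/def2-SVP in the gas phase. On the height: the blind forecast of 40.0 kcal/mol for the barrier in electronic energy above the minimum at the reactant end of the path at B3LYP-D3(BJ)/def2-SVP in the gas phase was 8.0 kcal/mol too high.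

What remains to inspect beyond the top is the three-membered ring at the product end of the stretch, and the calculation finds that at 99% of the stretch of the path in which the bonds change the electronic energy at B3LYP-D3(BJ)/def2-SVP in the gas phase is 30.8 kcal/mol above the minimum at the reactant end of the path, with C8-C5 at 1.69 Å (bond order 0.69), O2-H6 at 0.98 Å (0.76), O6-H6 at 1.78 Å (0.09). On the shape of the path: the blind forecast that the path would run in two stages does not hold: the path has a single stage.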